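The forecaster's first thought on seeing `CC[C:2](C)=[N+:7]=[N-:9]` and `[CH2:4]=[CH:8]SC` was that a three-atom unit adds across a double bond to close a five-membered ring. As drawn, C2 carries an ethyl and a methyl group, C8 carries the methylthio group, and C4 is the unsubstituted methylene end. The product is `CC[C@]1(C)N=NC[C@@H]1SC`.

How high would the barrier be? The forecaster judged both molecules to be rich in electrons. It reasoned that the frontier-orbital gap would therefore not be especially small. A climb of the moderate to fairly high kind was expected.

Which of the new bonds would be further along? The forecaster reasoned that a bond between two substituted carbons should lag. It thought that the sulfur lone pair would push density toward C4, so that the contact from N9 should develop first. N9-C4 was expected to be the shorter partial bond and C2-C8 the longer one.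

Where on the path would the saddle point lie? The forecaster assumed a moderately exothermic reaction with the barrier it had in mind. A transition state roughly midway between the two sides was expected.

Now the calculation, beginning with names: partner A is `CC[C:2](C)=[N+:7]=[N-:9]`, which bears C2, N7 and N9, and partner B is `[CH2:4]=[CH:8]SC`, which bears C4 and C8. The reacting atoms form a ring of five atoms at the transition state, and the path has a single stage.

What are the two new contacts at the saddle point? The optimised structure has C2-C8 measuring 2.28 Å at the transition state. On this carbon-carbon distance: the forecast of 2.45 Å for C2-C8 was 0.17 Å too long. The other contact is N9-C4 measuring 2.20 Å. The forecast of 2.15 Å for N9-C4 was 0.05 Å too short, which counts as a hit. For scale, the finished ring shows C2-C8 measuring 1.56 Å at the product end of the path and N9-C4 measuring 1.48 Å.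

What does it cost to reach this geometry? A word on conventions comes before any energy: unless something else is named, an energy here is an electronic energy at B3LYP-D3(BJ)/def2-TZVP on geometries from B3LYP-D3(BJ)/def2-SVP in the gas phase, and a barrier is counted from the separated molecules. Split between the two molecules, the 19.7 kcal/mol of electronic energy to distort partner A, the 9.0 kcal/mol of electronic energy to distort partner B and the electronic interaction energy of -17.2 kcal/mol between them add up to the barrier of 11.5 kcal/mol in electronic energy above the separated molecules at B3LYP-D3(BJ)/def2-SVP in the gas phase. The choice of method can be followed on the same geometries: with the saddle point and the minima on both sides kept as optimised at B3LYP-D3(BJ)/def2-SVP, the barrier in electronic energy above the separated molecules in the gas phase comes to 11.5 kcal/mol at B3LYP-D3(BJ)/def2-SVP, 10.3 kcal/mol at B3LYP-D3(BJ)/6-31G(d), 14.0 kcal/mol at M06-2X/6-311+G(d,p), 14.9 kcal/mol at ωB97X-D/def2-SVP and 14.5 kcal/mol at B3LYP-D3(BJ)/def2-TZVP. As for the height of the climb, the blind forecast of 22.0 kcal/mol for the barrier in electronic energy above the separated molecules at B3LYP-D3(BJ)/def2-TZVP//B3LYP-D3(BJ)/def2-SVP in the gas phase was 7.5 kcal/mol too high. Beyond the saddle point the ring closure ends with a reaction energy of -28.0 kcal/mol in electronic energy between the separate, relaxed molecules of the two sides at B3LYP-D3(BJ)/def2-TZVP//B3LYP-D3(BJ)/def2-SVP in the gas phase.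

How far have the bonds come at the saddle point? On terms, by bond order is meant the Wiberg bond order in the IAO basis, by charge the IAO charge, at B3LYP-D3(BJ)/def2-SVP. In the calculation C2-C8 stands at 36% of its change in bond order at the transition state, and N9-C4 stands at 35% of its change in bond order. Among the bonds already present, the saddle point has C8-C4 with a bond order of 1.55 and N7-N9 with a bond order of 2.25. Regarding the place of the transition state on the path, the blind forecast that the transition state would be central does not hold: the saddle point is early. For steps of this kind the more reliable ωB97M-V/def2-TZVP puts the reaction energy about 11 kcal/mol lower than B3LYP-D3(BJ)/def2-TZVP does, which would make it about -39 kcal/mol for this step. ωB97M-V/def2-TZVP also gives this step a barrier of 15.4 kcal/mol.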